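`O=[C:5]=[CH2:8].CCO[CH:2]=[CH2:1]`

Which bonds have to be made, and what becomes of C8-C5 and C2-C1, in `O=[C:5]=[CH2:8].CCO[CH:2]=[CH2:1]>>CCO[C@@H:2]1[C:5](=O)[CH2:8][CH2:1]1`?

As drawn, from left to right, this step is a [2+2] cycloaddition of a ketene with an alkene to a cyclobutanone.

Which molecules stand on the left? One is the ketene `O=[C:5]=[CH2:8]`, in which a double bond joins C5 and C8. The other is the alkene `CCO[CH:2]=[CH2:1]`, in which a double bond joins C1 and C2.

Which bonds are new on the product side? Two bonds form: C8-C1 joins the two methylene ends, and C5-C2 joins the ketene's central carbon to the alkene's other carbon. C8-C5 drops to a single bond, and C2-C1 drops to a single bond.

What sits at the reacting atoms? C8 and C1 each bear two hydrogens. C5 bears the oxygen through a double bond. C2 bears one hydrogen and the ethoxy group.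

What stands on the right? The cyclobutanone `CCO[C@@H:2]1[C:5](=O)[CH2:8][CH2:1]1` is a single molecule with a ring of four carbons. C2 is drawn there in one configuration.

The class is one in which two molecules become one; both reaction energies are taken between the separate, relaxed molecules of the two sides, the reactant side's energy being taken off the product side's; a single level serves throughout, B3LYP-D3(BJ)/def2-SVP in the gas phase, for geometries and harmonic frequencies too. In electronic energy the reaction energy is -21.1 kcal/mol, with zero-point energy -16.6 kcal/mol: this step's correction comes to +4.5 kcal/mol. Zero-point energy is what vibrations hold even at absolute zero; two molecules end as one, so free motion has turned into further vibrations, and the product side holds more zero-point energy. Across all classes, over 22,029 computed steps in which two molecules become one (none larger than 28 non-hydrogen atoms), around a median of +4.5 kcal/mol, four in five of the corrections lie from +3.4 kcal/mol to +5.6 kcal/mol; for a similar step of a class not counted here: add 4.5 kcal/mol to its electronic reaction energy; margin 1.1 kcal/mol. That count is mostly of cycloadditions, though, and a whole class of any kind can lie outside its margin. For the 85 steps counted in this class alone the correction has a median of +4.1 kcal/mol and spans +3.5 kcal/mol to +5.0 kcal/mol in four cases of five; this step lies inside that range. The reaction energy with zero-point energy of a further step of this class is estimated by its electronic reaction energy plus 4.1 kcal/mol, the margin being 0.9 kcal/mol, that range's farthest reach from its median; the margins told here describe the correction's spread, not the reaction energy's accuracy. On this step the rule by the count of molecules gives -16.6 kcal/mol, which is the computed value to the tenth. With the class's median instead, -21.1 kcal/mol plus 4.1 kcal/mol makes -17.0 kcal/mol, 0.4 kcal/mol away from the computed -16.6 kcal/mol, inside the class's margin of 0.9 kcal/mol; on this step the rule by the count of molecules is the closer of the two.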